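Two bonds have to be made in `FC(F)[C:9]#[N+:3][N-:4]c1ccccc1.C1C[C:6](=[O:2])C1>>FC(F)[C:9]1=[N:3][N:4](c2ccccc2)[C:6]2(CCC2)[O:2]1`: C9-O2 and N4-C6. As drawn, from left to right, this step is a 1,3-dipolar cycloaddition of a nitrile imine to a carbonyl group. The first partner, `FC(F)[C:9]#[N+:3][N-:4]c1ccccc1`, is a chain with C9, N3 and N4 as its working atoms. C9 carries a difluoromethyl group and is drawn with a triple bond to N3. N3 carries the formal positive charge and is joined to N4, which carries the formal negative charge and a phenyl ring. The second partner, `[O:2]=[C:6]1CCC1`, is cyclobutanone, a four-membered ring of carbon atoms in which C6 is the carbonyl carbon, double-bonded to O2. The two ends of the chain meet the two atoms of the carbonyl group, C9 bonding to O2 and N4 bonding to C6. Nothing has to be broken outright: C9-N3 is drawn as a double bond in the product, and O2-C6 drops to a single bond. The product, `FC(F)[C:9]1=[N:3][N:4](c2ccccc2)[C:6]2(CCC2)[O:2]1`, has a new five-membered ring made of C9, N3, N4, C6 and O2, and it carries no formal charges. C9 now bears O2 as well as the difluoromethyl group, N4 bears C6 as well as the phenyl ring, and C6 is a spiro centre shared by the new ring and the four-membered ring. Electronic energies in the gas phase, barriers from the separated molecules; both levels on geometries from B3LYP-D3(BJ)/def2-SVP. 4.7 kcal/mol at B3LYP-D3(BJ)/def2-SVP, 7.8 kcal/mol at ωB97M-V/def2-TZVP: this step's barrier moves by +3.1 kcal/mol between the two. In its class, 60 steps computed alike, the same change comes to +2.9 kcal/mol in the median and to between +1.6 kcal/mol and +4.7 kcal/mol in eight of ten: this step lies inside that span. What carries over to a next step computed alike is the barrier at B3LYP-D3(BJ)/def2-SVP plus the class's median, with an allowance of 1.8 kcal/mol, as an estimate of the barrier at ωB97M-V/def2-TZVP: for eight of ten or more of the counted steps the allowance was enough. Left as they are, this step's two barriers are 3.1 kcal/mol apart; after the median is added the sum, 7.6 kcal/mol, stands 0.2 kcal/mol away, within the allowance. This step belongs to the 60 steps counted.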